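`CCc1cccc([C:6]#[N+:2][S-:4])c1.[CH:9]#[CH:3]`

C6-C9 and S4-C3 are the bonds to look for in this reaction: `CCc1cccc([C:6]#[N+:2][S-:4])c1.[CH:9]#[CH:3]>>CCc1cccc(-[c:6]2[n:2][s:4][cH:3][cH:9]2)c1`. The step drawn here, read from left to right, is a 1,3-dipolar cycloaddition of a nitrile sulfide to an alkyne. Take the nitrile sulfide `CCc1cccc([C:6]#[N+:2][S-:4])c1`. Its chain runs from C6 through N2 to S4, with a triple bond between C6 and N2, a formal positive charge on N2 and a formal negative charge on S4. What sits on C6? A benzene ring, which carries an ethyl group meta to C6. N2 and S4 carry nothing beyond the chain. The alkyne `[CH:9]#[CH:3]` has C9 and C3 joined by a triple bond, with one hydrogen on each carbon. Now look at the new bonds: C6-C9 forms at one end of the chain, and S4-C3 forms at the other. Does anything break outright? No: you find C6-N2 and C9-C3 on both sides, drawn triple on the left and as ring bonds on the right. The product `CCc1cccc(-[c:6]2[cH:9][cH:3][s:4][n:2]2)c1` has a ring of five atoms, C6, N2, S4, C3 and C9, and it carries no formal charges. The level is B3LYP-D3(BJ)/def2-SVP throughout, and the kind of energy is electronic; nothing was optimised in a solvent model: the gas-phase geometries are kept, and the energy in such a model is computed on them as they are; each barrier stands above the separated molecules. For this step the calculation gives a barrier of 6.5 kcal/mol in the gas phase and of 9.1 kcal/mol in a conductor-like polarizable continuum model of acetonitrile: the change of medium shifts the barrier by +2.6 kcal/mol. Across the 413 steps counted in this class, the barrier shifts by a median of +2.5 kcal/mol, in eight of ten steps by +1.9 kcal/mol to +3.8 kcal/mol; this step, itself counted, lies within that span. Where a further step of this class comes in, the estimate of the barrier in the conductor-like model of acetonitrile is the value in the gas phase plus 2.5 kcal/mol, plus or minus 1.3 kcal/mol, the span's greatest distance from the median; the margin takes up the spread of the shift: how near a continuum model comes to a real solvent is another matter; at 1.3 kcal/mol the margin is over half of the median's 2.5 kcal/mol: the rule says which way the barrier shifts rather than how far. This step's barrier by the rule is 6.5 kcal/mol plus 2.5 kcal/mol, which is 9.0 kcal/mol; the barrier computed in the conductor-like model of acetonitrile is 9.1 kcal/mol; the two lie 0.1 kcal/mol apart, inside the margin; had nothing been added, 2.6 kcal/mol would lie between the two.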